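On seeing the five-membered ring `C[C@@H:3]1[O:9][O:1][O:8][C@@H:4]1C`, the forecaster thought of a ring that comes apart into two fragments in a single act. As drawn, the ring holds three oxygen atoms in a row, O9, O1 and O8, and two carbon atoms, C3 and C4, each with a methyl group. The products are `C[CH:3]=[O:9]` and `C/[CH:4]=[O+:8]/[O-:1]`. Two ring bonds are at stake: C4-C3 breaks and O1-O9 breaks. In the drawn products, O9-C3 rises to a double bond and C4-O8 rises to a double bond.

How would the two breaking bonds share the work? The forecaster reasoned that the oxygen-oxygen bond is the weaker of the two and should give way further. It expected the lone pairs on the two oxygen atoms to push apart once that bond loosens, so that the oxygen-oxygen gap should be stretched beyond the midpoint of its breaking. The carbon-carbon bond was expected to be stretched less and to keep a good deal of its overlap.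

How high should the climb be? The forecaster argued that the methyl groups would stabilise the growing carbonyl carbon and the carbon of the second fragment by donation. It reasoned that a weak oxygen-oxygen bond in a small ring should make for a moderate barrier.

Where should the saddle point lie? The forecaster assumed that the products would be the more stable side, which should pull the saddle point toward the reactant. It thought that the stretched oxygen-oxygen bond would pull the other way, and it concluded that the transition state would be central.

Now the geometry. The ring starts with a C4-C3 distance of 1.57 Å at the reactant end of the path, and the optimised saddle point has a C4-C3 distance of 1.90 Å at the transition state. On this carbon-carbon distance, the forecast of 1.95 Å for C4-C3 came out 0.05 Å too long, which counts as a hit.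

The oxygen-oxygen bond comes next. The path begins from an O1-O9 distance of 1.43 Å at the reactant end of the path and reaches an O1-O9 distance of 2.06 Å at the transition state. The forecast of 2.25 Å for O1-O9 came out 0.19 Å too long.

What does the climb cost? For what comes next, energies are given in electronic energy at ωB97M-V/def2-TZVP//B3LYP-D3(BJ)/def2-SVP in the gas phase, unless something else is named, and a barrier is counted from the reactant at its lowest located minimum. The calculation finds a 25.1 kcal/mol barrier in electronic energy above the reactant at its lowest located minimum at ωB97M-V/def2-TZVP//B3LYP-D3(BJ)/def2-SVP in the gas phase. As to this height, the blind forecast of 17.0 kcal/mol for the barrier in electronic energy above the reactant at its lowest located minimum at ωB97M-V/def2-TZVP//B3LYP-D3(BJ)/def2-SVP in the gas phase came out 8.1 kcal/mol too low.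

How far have the bonds come at the top? Here the charges are IAO charges and the bond orders are of Wiberg's kind, in the IAO basis, at B3LYP-D3(BJ)/def2-SVP. In these terms C4-C3 has made 45% of its change in bond order at the transition state, and O1-O9 has made 63% of its change in bond order. The computed mean says that on average the two breaking bonds stand at 54% of their change in bond order. Concerning the place of the saddle point on the path, the blind forecast that the transition state would be central holds: the saddle point is central. ωB97M-V/def2-TZVP puts the barriers of this class too high, and here B3LYP-D3(BJ)/def2-SVP happens to be the better guide: in the gas phase it gives this step an electronic barrier of 15.4 kcal/mol above the reactant at its lowest located minimum.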